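A: Which bonds have to be made and broken in `COC(OC)/[N:5]=[C:9](\C)[N-:7][N+:3]#[C:8]C>>COC(OC)[n:5]1[c:8](C)[n:3][n:7][c:9]1C`?

B: The step drawn here, read from left to right, is a ring closure of an N-imidoyl nitrile imine to a 4H-1,2,4-triazole. The bond to make is C8-N5, which joins the two ends of the chain N5, C9, N7, N3, C8. No bond breaks outright. In the reactant, C8 carries a methyl group and is triple-bonded to N3, which bears the formal positive charge. N7, bonded to N3, bears the formal negative charge. C9 carries a second methyl group, and N5 carries the dimethoxymethyl group, a carbon with two methoxy groups and one hydrogen. The product is a five-membered ring with three nitrogens and two carbons, and it has no formal charges. Written with alternating bonds, the ring has C8-N3 as a double bond in place of the triple bond. C9-N5, double in the reactant, drops to a single bond. N7-C9, single in the reactant, rises to a double bond. In the product, N5 has three single bonds: one to C8, one to C9 and one to the dimethoxymethyl carbon. The energies are electronic, in the gas phase; a reaction energy is the difference between the reactant and the product, each at its lowest located minimum; the geometries come from B3LYP-D3(BJ)/def2-SVP and stay the same at both levels. For this step the calculation gives a reaction energy of -56.6 kcal/mol at M06-2X/def2-TZVP and of -59.7 kcal/mol at ωB97M-V/def2-TZVP, a shift of -3.1 kcal/mol. Within the class, over 33 counted steps, the shift has a median of -3.8 kcal/mol, eight of ten from -4.3 kcal/mol to -3.4 kcal/mol; this step is among those counted and lies over that span. Given a further step of the class, its reaction energy at M06-2X/def2-TZVP less 3.8 kcal/mol stands for the one at ωB97M-V/def2-TZVP; the margin is 0.5 kcal/mol (how far the span above reaches from its median); it is the shift's spread that the margin measures: how near either level comes to the true value is another matter. This step by the rule: -56.6 kcal/mol less 3.8 kcal/mol comes to -60.4 kcal/mol, where ωB97M-V/def2-TZVP gives -59.7 kcal/mol; the difference, 0.7 kcal/mol, is outside the margin.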